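Student: What does this step do to its atoms, from one side to the other?

Tutor: Look at the groups around the reacting atoms in the step as drawn: `N#Cc1ccc([CH2:8][CH2:9][O:2][CH:7]=[O:3])cc1>>N#Cc1ccc([CH:8]=[CH2:9])cc1.[O:2]=[CH:7][OH:3]`. The step drawn here, read from left to right, is an ester pyrolysis (syn elimination of an acid from a carboxylic or carbonic ester). The left side is one molecule, `N#Cc1ccc([CH2:8][CH2:9][O:2][CH:7]=[O:3])cc1`, a formate ester whose alkyl part is a two-carbon chain. C9 is the methylene carbon that carries the ester oxygen O2. C8 is the methylene carbon next to it, and it carries a benzene ring with a cyano group para to the chain. H8 is one of the two hydrogens on C8. The formyl group on O2 holds the carbonyl oxygen O3. The right side is two molecules: `[CH2:9]=[CH:8]c1ccc(C#N)cc1`, a styrene with a para cyano group, and `[O:2]=[CH:7][OH:3]`, formic acid. The new bond on the product side is H8-O3, between the hydrogen taken from C8 and the oxygen that was the carbonyl oxygen. Two bonds are gone: H8-C8 breaks, and C9-O2 breaks, which parts the chain from the ester oxygen. C8-C9 rises to a double bond, the vinyl group of the styrene. O2-C7 rises to a double bond and C7-O3 drops to a single bond, so O2 is the carbonyl oxygen of formic acid and O3 its hydroxyl oxygen. At the transition state the reacting atoms form a ring of six atoms.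

The class is one in which one molecule becomes two; everything here is at B3LYP-D3(BJ)/def2-SVP in the gas phase, the geometries and harmonic frequencies too; for both reaction energies the reactant side's energy is taken off the product side's: a difference between the separate, relaxed molecules of the two sides; free energies are for ideal gases at 298.15 K, each species at 1 atm. The electronic reaction energy of this step, 17.4 kcal/mol, becomes 2.7 kcal/mol in free energy: the correction amounts to -14.7 kcal/mol. By itself the entropy term is -12.1 kcal/mol: each of the two products has translation and rotation of its own, where the one reactant had a single share; the rest of the correction, -2.6 kcal/mol, is zero-point energy and thermal enthalpy. Whatever the class, over 8,144 computed steps in which one molecule becomes two, the largest with 24 non-hydrogen atoms, the middle one of the corrections is -15.1 kcal/mol; four in five stay between -17.1 kcal/mol and -13.3 kcal/mol; for a step whose class is not counted, that gives: electronic reaction energy less 15.1 kcal/mol, margin 2.0 kcal/mol. The margin is too narrow for some kinds of splitting, though, which take off about 18 kcal/mol. Among 226 counted steps of this class the median correction is -14.9 kcal/mol; -15.9 kcal/mol to -14.0 kcal/mol holds four in five; this step lies inside that range. Knowing the class sharpens the estimate: take 14.9 kcal/mol off the electronic reaction energy of a further step to reach the one in free energy, margin 1.0 kcal/mol, as far as that range reaches from the median; both margins are on the correction between the two kinds of energy, neither on the level's own error. This step by the coarser rule: 2.3 kcal/mol, against 2.7 kcal/mol from the calculation, a gap of 0.4 kcal/mol, inside that rule's margin of 2.0 kcal/mol. The class's rule, worked likewise: 17.4 kcal/mol less 14.9 kcal/mol gives 2.5 kcal/mol, 0.2 kcal/mol from the computed 2.7 kcal/mol, inside the class's margin of 1.0 kcal/mol; of the two the class's rule lands nearer.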